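Which bonds change in this step, and what barrier does it carry? In the reaction as drawn, `N#C/[CH:3]=[CH:5]/[CH:7]=[CH:9]\[CH:4]=[CH2:6]>>N#C[C@H:3]1[CH2:6][CH:4]=[CH:9][CH:7]=[CH:5]1`, a cyano group sits on C3, one end of the reacting chain, and C6, the other end, is a bare methylene end. The step drawn here, read from left to right, is a 6 pi electrocyclic ring closure. The reactant `[CH2:6]=[CH:4]/[CH:9]=[CH:7]\[CH:5]=[CH:3]\C#N` is an open chain of six carbons, C3, C5, C7, C9, C4 and C6 in that order, with three conjugated double bonds, C5-C3, C9-C7 and C6-C4, joined by the single bonds C7-C5 and C4-C9. C3 carries one hydrogen beside the cyano group; C5, C7, C9 and C4 each carry one hydrogen and nothing else, and C6 carries two hydrogens. As drawn, C5 and C4 stand cis across the C9-C7 double bond, and the cyano group stands trans to C7 across the C5-C3 double bond. The carbon-nitrogen triple bond of the cyano group is the same on both sides of the arrow. One bond forms, C6-C3, between the two chain ends, and no bond breaks. C5-C3 drops to a single bond, C9-C7 drops to a single bond, and C6-C4 drops to a single bond. C7-C5 rises to a double bond, and C4-C9 rises to a double bond. The product `N#C[C@@H:3]1[CH:5]=[CH:7][CH:9]=[CH:4][CH2:6]1` is a six-membered ring of carbons. C3 is now a ring carbon bearing the cyano group and one hydrogen, a stereocentre drawn as one enantiomer, and C6 is a ring methylene group. Counted from the reactant at its lowest located minimum: electronic energies, gas phase, geometries from B3LYP-D3(BJ)/def2-SVP throughout. 30.6 kcal/mol at M06-2X/def2-TZVP, 30.2 kcal/mol at ωB97M-V/def2-TZVP: this step's barrier moves by -0.4 kcal/mol between the two. The class's own record, 171 steps computed alike: a median move of -0.4 kcal/mol, eight of ten from -1.0 kcal/mol to +0.2 kcal/mol: this step lies inside that span. The class's median move, -0.4 kcal/mol, is small: what counts on a next step of this class computed alike is the allowance: the barrier at M06-2X/def2-TZVP with the median added came within 0.6 kcal/mol of the barrier at ωB97M-V/def2-TZVP in eight of ten or more of these steps. For this step too the sum came within the allowance: 30.2 kcal/mol, 0.0 kcal/mol from its barrier at ωB97M-V/def2-TZVP.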